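Problem. Consider the rearrangement `N[C:1](=[O:4])[C:2](N)(N)[C:8](N)=O>>N[C:1]([O:4][C:8](N)=O)=[C:2](N)N`, in which a carbamoyl carbon changes its partner within one molecule. How high is the barrier above the reactant, and where does the saddle point stand between the two sides? The convention for the answer is this.

Bond orders (Wiberg, IAO basis) and IAO charges are ours, at B3LYP-D3(BJ)/def2-SVP on the geometries of the RGD1 data set. The saddle point and the energies are that set's own: electronic energies at B3LYP-D3/TZVP in the gas phase, each side as the set optimised it. The set assigned the saddle point to this reaction with a trained classifier, and it reports no path followed from it at a DFT level.

Which bonds change? In the reactant `N[C:1](=[O:4])[C:2](N)(N)[C:8](N)=O`, C2 carries two amino groups and two amide carbons, C1 and C8. In the product `N[C:8](=O)[O:4][C:1](N)=[C:2](N)N`, C8 sits on O4. So C8-O4 forms and C2-C8 breaks. C2-C1 rises to a double bond, and C1-O4 drops to a single bond.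

What kind of transition state is this? The reacting atoms C1, C2, C8 and O4 close a ring of four atoms, with C8 between its old partner and its new one.

What would one expect for the barrier? The forecaster reasoned that the amino group on C8 would stabilise the migrating carbon as its bond to C2 stretches. It reasoned that the electron density left on C2 would spread into the neighbouring carbonyl group. The forecaster judged that the small ring and the loss of a carbon-carbon bond would keep a real cost in place.

The calculation gives a barrier of 69.1 kcal/mol above the reactant. On the barrier: the blind forecast of 32.0 kcal/mol for the barrier came out 37.1 kcal/mol too low.

What does the other direction cost? The calculation gives a reaction energy that comes to 21.6 kcal/mol. The way back has a reverse barrier of 47.5 kcal/mol above the product.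

How long are the two changing bonds at the saddle point? The forecaster thought that the ring of four atoms would fix both distances. It expected the forming bond to be the shorter one, since it pictured oxygen as the smaller and harder partner.

The calculated geometry has lengths of 1.65 Å for C8-O4 and 2.12 Å for C2-C8 at the transition state. On the forming bond: the forecast of 1.95 Å for C8-O4 came out 0.30 Å too long. On the breaking bond: the forecast of 2.10 Å for C2-C8 came out 0.02 Å too short, which counts as a hit.

How far have the bonds changed there? In bond orders, C8-O4 has made 61% of its change in bond order, and C2-C8 has made 64% of its change in bond order. On the position: the saddle point is late.

Answer: a barrier of 69.1 kcal/mol above the reactant at B3LYP-D3/TZVP; a late transition state.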